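The forecaster saw the two reactants, `C[N:8]=[C:3]=O` and `N[C:6](N)=[NH:9]`, the product `C[N:8]1[C:3](=O)[C:6](N)(N)[NH:9]1`, and the bonds that change. It saw no geometry, no energy and no other number of the calculation. The drawn structures say this much. C3 is the carbon of the isocyanate group and N8 is its nitrogen, which bears a methyl group. C6 carries two amino groups, and N9 is the imine nitrogen bonded to it. C3-C6 forms and N8-N9 forms, so a ring of four atoms closes. N8-C3 drops to a single bond, and C6-N9 drops to a single bond. In the product the carbonyl group on C3 stands outside the ring, and C6 has four single bonds.

The forecaster reasoned that the pairing of atoms is electronically awkward. It thought that C3 and C6 are both the electron-poor centres of their molecules, so that joining them would gain little from polarity. To the forecaster, the lone pair on N9 would normally attack C3, whereas here it would have to bond to N8. The forecaster judged N8 a weak partner for that bond. The forecaster concluded that the transition state could draw little help from a separation of charge and that a costly barrier should follow. The forecaster pictured the product as a small ring with a weak nitrogen-nitrogen bond and expected it to lie above the reactants. From this the forecaster inferred that the transition state should be late, with the ring almost closed. It expected both forming bonds to be rather short there, and it guessed that the nitrogen-nitrogen contact would be the shorter of the two.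

The geometry comes first. At the saddle point the reacting atoms form a ring of four atoms, and the calculation gives lengths of 1.69 Å for C3-C6 and 2.14 Å for N8-N9 at the transition state. How far each bond has changed needs a scale: the bond orders are of Wiberg's kind, in the IAO basis and the charges are IAO charges, at B3LYP-D3(BJ)/def2-SVP on the data set's geometries. On that scale, C3-C6 stands at 79% of its change in bond order at the transition state, and N8-N9 stands at 42% of its change in bond order. For the two side by side, the bond order of C3-C6 at the transition state, 0.64, is larger than that of N8-N9, 0.42. As an average, the two forming bonds have made 60% of their change in bond order on average at the transition state. For the other two bonds of the ring the calculation gives a bond order of 1.32 for N8-C3 and a bond order of 1.13 for C6-N9. The charges on the two carbons come out as a charge of 0.42 e on C3 and a charge of 0.29 e on C6.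

The question of height needs a convention: the level is B3LYP-D3/TZVP in the gas phase and the energies are given in electronic energy, unless something else is named; a barrier is counted from the separate reactants, each as the data set optimised it on its own. The RGD1 data set reports no path followed from this saddle point at a DFT level; it assigned the saddle point to this reaction with a trained classifier; the energies, at B3LYP-D3/TZVP, are the set's own, and the bond orders and charges are ours, at B3LYP-D3(BJ)/def2-SVP on the set's geometries. For the forward direction the calculation gives a barrier in electronic energy at B3LYP-D3/TZVP in the gas phase (above the separate reactants, each as the data set optimised it on its own) that comes to 77.3 kcal/mol. Between the two sides it gives a 33.3 kcal/mol reaction energy in electronic energy at B3LYP-D3/TZVP in the gas phase (between the molecules of the two sides, each as the data set optimised it on its own). For the way back it gives a 44.1 kcal/mol reverse barrier in electronic energy at B3LYP-D3/TZVP in the gas phase (above the product as the data set optimised it on its own).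

The verdicts go item by item. On the carbon-carbon distance: the blind forecast of 2.20 Å for C3-C6 at the transition state is 0.51 Å longer than the calculated value. On the nitrogen-nitrogen distance: the forecast of 1.92 Å for N8-N9 is 0.22 Å shorter than the calculated value. On the position of the saddle point: the blind forecast that the transition state would be late holds: the saddle point is late. On the height: the blind forecast of 42.0 kcal/mol for the barrier in electronic energy at B3LYP-D3/TZVP in the gas phase (above the separate reactants, each as the data set optimised it on its own) lies 35.3 kcal/mol under the calculated value.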